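The forecaster thought first of how the two molecules of this step join. The step as drawn is `O=c1o[cH:7][c:8](C(F)(F)F)[cH:4][cH:9]1.CC(C)(C)[C:1]#[CH:5]>>CC(C)(C)[C:1]1=[CH:5][C@H:9]2C(=O)O[C@@H:7]1[C:8](C(F)(F)F)=[CH:4]2`. As drawn, from left to right, this step is a Diels-Alder reaction of a 2-pyrone with an alkyne. Partner A is `O=c1[cH:9][cH:4][c:8](C(F)(F)F)[cH:7]o1`, which bears C4, C7, C8 and C9, and partner B is `[CH:5]#[C:1]C(C)(C)C`, which bears C1 and C5. C7 is the ring carbon bonded to the ring oxygen, and C9 is the ring carbon bonded to the lactone carbonyl carbon. C8 stands between C7 and C4 and bears the trifluoromethyl group. C1 bears the tert-butyl group, and C5 is the alkyne terminus with its hydrogen. Two bonds form, C9-C5 and C7-C1, so a bridged bicyclic lactone results. C8-C7 and C9-C4 each drop to a single bond, C4-C8 rises to a double bond, and C5-C1 is drawn as a double bond in the product.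

The forecaster judged the ring poor in electrons, with the trifluoromethyl group on C8 and a lactone carbonyl conjugated through the ring. It judged the alkyne only weakly polarized and thought neither partner an ideal match. The forecaster reasoned that breaking the delocalization of the ring would raise the electronic barrier, and that forming a bicyclic frame across a flat diene would raise it as well. The forecaster argued that bringing two molecules together would cost translational and rotational entropy. The forecaster inferred a free-energy barrier from these costs. The two forming bonds were expected to differ. The forecaster reasoned that the tert-butyl group on C1 would cost repulsion against the ring, so that C7-C1 should be the longer bond. It expected the unsubstituted terminus C5 to carry the larger frontier-orbital coefficient, so C9-C5 should be the shorter bond. The forecaster judged both distances to stay far from their single-bond values and pictured an alkyne only partly bent. That should make the transition state central.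

For the energies of this step, unless something else is named, an energy here is a free energy (harmonic, 1 atm) at ωB97X-D/def2-SVP on geometries from B3LYP-D3(BJ)/def2-SVP in the gas phase, and a barrier is counted from the separated molecules. The saddle point carries a single imaginary frequency of 478i cm-1, and along the path the bonds change in one stage. The first measure of the climb is a 17.6 kcal/mol barrier in electronic energy above the separated molecules at B3LYP-D3(BJ)/def2-SVP in the gas phase. The cost of reshaping the partners comes next: the electronic distortion energy of partner A at B3LYP-D3(BJ)/def2-SVP in the gas phase, 19.6 kcal/mol, is larger than that of partner B, 15.4 kcal/mol. The 19.6 kcal/mol of electronic energy to distort partner A, the 15.4 kcal/mol of electronic energy to distort partner B and the electronic interaction energy of -17.4 kcal/mol between them add up to the barrier of 17.6 kcal/mol in electronic energy above the separated molecules at B3LYP-D3(BJ)/def2-SVP in the gas phase. Between the frontier orbitals of the separated partners, the gap from the HOMO of partner A to the LUMO of partner B at B3LYP-D3(BJ)/def2-SVP, 8.6 eV, is larger than the gap from the HOMO of partner B to the LUMO of partner A at B3LYP-D3(BJ)/def2-SVP, 4.9 eV. The free-energy profile has a 35.4 kcal/mol barrier in free energy (harmonic, 1 atm) above the separated molecules at ωB97X-D/def2-SVP//B3LYP-D3(BJ)/def2-SVP in the gas phase. The blind forecast of 32.0 kcal/mol for the barrier in free energy (harmonic, 1 atm) above the separated molecules at ωB97X-D/def2-SVP//B3LYP-D3(BJ)/def2-SVP in the gas phase lies 3.4 kcal/mol under the calculated value. Across the whole step the calculation has a reaction energy of -28.5 kcal/mol in free energy (harmonic, 1 atm) between the separate, relaxed molecules of the two sides at ωB97X-D/def2-SVP//B3LYP-D3(BJ)/def2-SVP in the gas phase.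

The geometry of the saddle point comes next. The optimised structure has C9-C5 at 2.25 Å at the transition state. The forecast of 2.18 Å for C9-C5 is 0.07 Å shorter than the calculated value and counts as a hit. For the other new bond, the structure has C7-C1 at 2.25 Å. The forecast of 2.48 Å for C7-C1 is 0.23 Å longer than the calculated value. The path finishes with C9-C5 at 1.53 Å at the product end of the path and C7-C1 at 1.53 Å. As for the motion across the saddle, C9-C5 makes up 45% of the stretching of the two forming bonds in the imaginary mode, and C7-C1 makes up 55% of the stretching of the two forming bonds in the imaginary mode.

The electronic structure of the same point completes the account, and charges are IAO charges and bond orders are Wiberg bond orders in the IAO basis, at B3LYP-D3(BJ)/def2-SVP. Across the forming bonds, partner A has taken up 0.05 e of charge at the transition state, and partner B has given up 0.05 e of charge at the transition state. The ring shows C4-C8 with a bond order of 1.39 at the transition state, C9-C4 with a bond order of 1.42 and C8-C7 with a bond order of 1.36. The alkyne unit has C5-C1 with a bond order of 2.46. For the new bonds, the bond order of C9-C5 at the transition state, 0.32, and that of C7-C1, 0.32, are about the same. C9-C5 has covered 32% of the way to its product bond order at the transition state, and C7-C1 has covered 33% of the way to its product bond order. At the transition state, C7-C1 and C9-C5 are about equally far along. The two forming bonds have made 33% of their change in bond order on average at the transition state. The blind forecast that the transition state would be central does not hold: this is an early transition state.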